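In `O=[C:1]=[CH:7]Br`, C7 carries a bromine atom and a hydrogen, while C1 carries the terminal oxygen through a double bond and is doubly bonded to C7 as well. In `[O:5]=[CH:3]CF`, C3 bears a hydrogen and the fluoromethyl group, and O5 is the carbonyl oxygen on C3. Two bonds form, C7-C3 and C1-O5. C7-C1 drops to a single bond and C3-O5 drops to a single bond. The atoms C1, C7, C3 and O5 make up the ring of the product. The product `O=C1O[C@@H](CF)[C@H]1Br` has a four-membered ring with the bromine on one carbon and the fluoromethyl group on the next.

The saddle point and the minima on both sides were optimised at B3LYP-D3(BJ)/def2-SVP, and every other level is a single point on those geometries. How high is the barrier of this step, and how far does the number differ from level to level? What does the dispersion term contribute, and what does a change of basis set do? Barriers are counted from the separated molecules; unless something else is named they are given in electronic energy, in the gas phase, at B3LYP-D3(BJ)/def2-SVP.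

The opening comparison keeps the basis set and concerns the dispersion term alone: at B3LYP-D3(BJ)/def2-SVP, in electronic energy, the D3(BJ) dispersion term lowers the barrier, counted from the separated molecules, by 5.2 kcal/mol. The next single point drops the dispersion term and changes the basis set. Set against B3LYP-D3(BJ)/def2-SVP, B3LYP/6-31G(d)//B3LYP-D3(BJ)/def2-SVP raises the barrier, counted from the separated molecules, by 3.4 kcal/mol, both in electronic energy in the gas phase. The remaining single point keeps the dispersion term and changes the basis set. Set against B3LYP-D3(BJ)/def2-SVP, B3LYP-D3(BJ)/def2-TZVP//B3LYP-D3(BJ)/def2-SVP raises the barrier, counted from the separated molecules, by 2.6 kcal/mol, both in electronic energy in the gas phase.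

Now the barriers themselves, beginning at the level of the optimisations. The calculation gives a 15.4 kcal/mol barrier in electronic energy above the separated molecules at B3LYP-D3(BJ)/def2-SVP in the gas phase. In the same order of levels, next comes a 20.6 kcal/mol barrier in electronic energy above the separated molecules at B3LYP/def2-SVP//B3LYP-D3(BJ)/def2-SVP in the gas phase. Then stands an 18.9 kcal/mol barrier in electronic energy above the separated molecules at B3LYP/6-31G(d)//B3LYP-D3(BJ)/def2-SVP in the gas phase. The series closes with an 18.1 kcal/mol barrier in electronic energy above the separated molecules at B3LYP-D3(BJ)/def2-TZVP//B3LYP-D3(BJ)/def2-SVP in the gas phase.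

What energy separates the four-membered ring from the two starting molecules? The series of levels opens here with a -36.8 kcal/mol reaction energy in electronic energy between the separate, relaxed molecules of the two sides at B3LYP-D3(BJ)/def2-SVP in the gas phase. Next comes a -31.8 kcal/mol reaction energy in electronic energy between the separate, relaxed molecules of the two sides at B3LYP/def2-SVP//B3LYP-D3(BJ)/def2-SVP in the gas phase. Then stands a -33.1 kcal/mol reaction energy in electronic energy between the separate, relaxed molecules of the two sides at B3LYP/6-31G(d)//B3LYP-D3(BJ)/def2-SVP in the gas phase. The series closes with a -31.0 kcal/mol reaction energy in electronic energy between the separate, relaxed molecules of the two sides at B3LYP-D3(BJ)/def2-TZVP//B3LYP-D3(BJ)/def2-SVP in the gas phase.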